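How high is the barrier for this ring to give up dinitrogen, and is there one number for it?

Let us start with the drawing, `CC(=O)c1ccc([C@@H:9]2[CH:8]=[CH:4][CH2:2][N:5]=[N:1]2)cc1`. The ring has six atoms. C9 carries a hydrogen and a benzene ring with an acetyl group para to C9, and it is bonded to N1 and C8. C2 is a methylene carbon, bonded to N5 and C4. N1 and N5 share a double bond, and so do C8 and C4. The step drawn here, read from left to right, is a retro-Diels-Alder loss of dinitrogen from a 3,6-dihydropyridazine to a diene. Now compare the two sides of the arrow: C9-N1 and C2-N5 break, C9-C8 and C4-C2 rise to double bonds, C8-C4 drops to a single bond, and N5-N1 rises to a triple bond.

What would one look for before any calculation? From these structures one would expect a step that runs downhill. The forecaster reasoned that the triple bond of dinitrogen would supply the main gain, and it reasoned that a diene conjugated with the aryl ring would add to it. The forecaster judged that the transition state should come early and should already profit from the forming triple bond. It reasoned that the aryl group on C9 should lower the barrier slightly, and that the remote acetyl group should act only mildly.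

Before the energies come in, we need one convention: energies are given in electronic energy at ωB97M-V/def2-TZVP//B3LYP-D3(BJ)/def2-SVP in the gas phase, unless something else is named, and a barrier is counted from the reactant at its lowest located minimum. Take the two ends of the step first, where the calculation arrives at a reaction energy in electronic energy between the separate, relaxed molecules of the two sides at ωB97M-V/def2-TZVP//B3LYP-D3(BJ)/def2-SVP in the gas phase that comes to -41.1 kcal/mol. The blind forecast of -48.0 kcal/mol for the reaction energy in electronic energy between the separate, relaxed molecules of the two sides at ωB97M-V/def2-TZVP//B3LYP-D3(BJ)/def2-SVP in the gas phase came out 6.9 kcal/mol too low. The saddle point then stands at a barrier of 9.3 kcal/mol in electronic energy above the reactant at its lowest located minimum at ωB97M-V/def2-TZVP//B3LYP-D3(BJ)/def2-SVP in the gas phase. The blind forecast of 26.0 kcal/mol for the barrier in electronic energy above the reactant at its lowest located minimum at ωB97M-V/def2-TZVP//B3LYP-D3(BJ)/def2-SVP in the gas phase came out 16.7 kcal/mol too high.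

Your second question begins with the starting point of the count. The minimum at the reactant end of the path is a starting point of its own. Counted from it, the same saddle point has a barrier of 10.0 kcal/mol in electronic energy above the minimum at the reactant end of the path at ωB97M-V/def2-TZVP//B3LYP-D3(BJ)/def2-SVP in the gas phase.

Next, keep those geometries and change the method used for the energy. With the saddle point and the minima on both sides kept as optimised at B3LYP-D3(BJ)/def2-SVP, the barrier in electronic energy above the reactant at its lowest located minimum in the gas phase comes to 5.8 kcal/mol at B3LYP-D3(BJ)/def2-SVP, 8.3 kcal/mol at M06-2X/6-311+G(d,p), 9.2 kcal/mol at PBE0-D3(BJ)/def2-SVP and 9.3 kcal/mol at ωB97M-V/def2-TZVP. Two of these can be set directly against the level of the geometry. Set against B3LYP-D3(BJ)/def2-SVP, M06-2X/6-311+G(d,p)//B3LYP-D3(BJ)/def2-SVP raises the barrier, counted from the reactant at its lowest located minimum, by 2.5 kcal/mol, both in electronic energy in the gas phase. Set against B3LYP-D3(BJ)/def2-SVP, PBE0-D3(BJ)/def2-SVP//B3LYP-D3(BJ)/def2-SVP raises the barrier, counted from the reactant at its lowest located minimum, by 3.4 kcal/mol, both in electronic energy in the gas phase.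

The medium comes last. Going from the gas phase to a conductor-like polarizable continuum model of acetonitrile at B3LYP-D3(BJ)/def2-SVP, in electronic energy, moves the barrier, counted from the reactant at its lowest located minimum, by 0.6 kcal/mol, which counts as about the same. Going from the gas phase to a conductor-like polarizable continuum model of toluene at B3LYP-D3(BJ)/def2-SVP, in electronic energy, moves the barrier, counted from the reactant at its lowest located minimum, by 0.3 kcal/mol, which counts as about the same. Going from the gas phase to the SMD (solvation model based on density) continuum model of toluene at B3LYP-D3(BJ)/def2-SVP, in electronic energy, moves the barrier, counted from the reactant at its lowest located minimum, by 0.8 kcal/mol, which counts as about the same.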